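Which bonds have to be made and broken between the labelled atoms of `CCC(=O)c1cccc([C:2]#[N+:7][S-:4])c1.[CH:5]#[CH:8]>>CCC(=O)c1cccc(-[c:2]2[n:7][s:4][cH:8][cH:5]2)c1`? The step drawn here, read from left to right, is a 1,3-dipolar cycloaddition of a nitrile sulfide to an alkyne. You need two new bonds: C2-C5 forms, and S4-C8 forms. And what breaks? Read both sides and you find no bond that is lost outright. What you find are two bonds that change their order. C2-N7 and C5-C8 are both drawn triple on the left. On the right, in a Kekulé drawing of the new ring, C2-N7 drops to a double bond and C5-C8 drops to a double bond.

Now take the molecules one at a time. What does the dipole look like? It is a straight run of three atoms, C2, N7 and S4, with N7 in the middle. N7 carries a formal plus charge and S4 a formal minus charge. S4 is the open end of the chain and bears no other group. N7 bears nothing beyond its two neighbours. C2, at the other end, is bonded to a benzene ring.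

What else sits on that benzene ring? A propanoyl group, a ketone carbonyl with an ethyl group on it, stands meta to the carbon that holds C2. That group is two ring positions away from the point of attachment, and none of its bonds appears among those that change.

And the other partner? It is acetylene itself, with C5 and C8 joined by the triple bond and one hydrogen on each. Both ends carry the same group, so nothing in the drawing tells one end from the other until the labels do.

What do you get on the right? The product holds a five-membered ring with nitrogen and sulfur side by side, an isothiazole. Walk around it and you meet C2, N7, S4, C8 and C5, and then C2 again. C2 still bears the benzene ring with its propanoyl group, and C5 and C8 each keep their hydrogen.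

Energies are electronic, at B3LYP-D3(BJ)/def2-SVP in the gas phase, counted from the complex of the two partners; how far a bond has come means the share made of its change in Wiberg bond order between the path's two ends. This step's barrier is 13.6 kcal/mol and its reaction energy -76.4 kcal/mol. The saddle point in numbers: C2-C5 2.28 Å (bond order 0.24) and S4-C8 2.78 Å (bond order 0.22). On the mean the two forming bonds have come 18% of their way at the saddle point; the 205 steps of its class computed alike show a median of 18%, eight of ten between 16% and 20%: this step lies inside that span. These steps split at their median reaction energy, -75.4 kcal/mol: the more downhill half has its saddle points at a median of 17%, the other half at 19%: in this class the bonds have come less far at the saddle points of the more downhill steps; this step is of the more downhill half. Three classes, computed alike and ordered by their median reaction energies, each with that median and, behind it, the median of how far the bonds have come at its saddle points: this step's own class, 205 steps: -75.4 kcal/mol, 18%; 251 steps of the kind a [2+2] cycloaddition of two ketenes to a 4-alkylidene beta-lactone (the diketene type): -30.8 kcal/mol, 33%; 67 steps of the kind a [1,7]-sigmatropic hydrogen shift: -3.7 kcal/mol, 49%. In this step's class the bonds have come within 2 points of the class's median in eight of ten or more of the steps: so much to allow for on a next step of the class; less far the more downhill that next step is.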